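Question: how high is the barrier of the step `C=C(C)[N:9]([CH3:1])[CH2:2][N:8](C)C>>C=C(C)[N:9]=[CH2:2].C[N:8](C)[CH3:1]`, and what does its transition state look like?

The forecaster thought of a concerted fragmentation in which the methyl group C1 would migrate from N9 to N8. Formally this would be a 1,3-shift of an alkyl group across the nitrogen-carbon-nitrogen backbone. The drawn structures give the frame for that idea. In the reactant, N9 carries the methyl group C1, the isopropenyl group and the methylene carbon C2, and C2 is bonded to N8, which bears two further methyl groups. On the way to the products, C1-N8 forms, C1-N9 breaks, N8-C2 breaks and C2-N9 rises to a double bond.

The forecaster pictured C1, N9, C2 and N8 as a four-membered arrangement that the shift would have to pass through. It reasoned that the migrating carbon would be bonded partially to both nitrogens at once, in something like a front-side displacement. It judged such a shift to be electronically disfavored. The forecaster argued that two carbon-nitrogen bonds would have to break inside this ring in the gas phase. It assumed a barrier in the range of forbidden sigmatropic alkyl shifts.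

For the geometry, the forecaster expected the methyl group to lie roughly midway between the two nitrogens. It expected N8-C2 to be stretched less than the bonds of the migrating methyl, since the lone pair on N9 should assist the departure of N8 only once the methyl transfer had advanced. The forecaster concluded that bond breaking and bond forming should be equally far along and that the transition state would be central.

The energies come next, and what follows is electronic energy at ωB97M-V/def2-TZVP on geometries from B3LYP-D3(BJ)/def2-SVP in the gas phase wherever nothing else is named, with each barrier counted from the minimum at the reactant end of the path. Keeping the structures of the saddle point and of the minima on both sides as B3LYP-D3(BJ)/def2-SVP gave them, the barrier in electronic energy above the minimum at the reactant end of the path in the gas phase is 80.5 kcal/mol at B3LYP-D3(BJ)/def2-SVP, 84.4 kcal/mol at M06-2X/def2-TZVP and 83.2 kcal/mol at ωB97M-V/def2-TZVP. The blind forecast of 55.0 kcal/mol for the barrier in electronic energy above the minimum at the reactant end of the path at ωB97M-V/def2-TZVP//B3LYP-D3(BJ)/def2-SVP in the gas phase came out 28.2 kcal/mol too low. The overall balance of the step is a reaction energy of 17.4 kcal/mol in electronic energy between the minima at the two ends of the path at ωB97M-V/def2-TZVP//B3LYP-D3(BJ)/def2-SVP in the gas phase.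

Now the geometry of the saddle point. The bond from N9 to the methyl group has a C1-N9 distance of 1.45 Å at the reactant end of the path and then a C1-N9 distance of 2.21 Å at the transition state. The forecast of 2.15 Å for C1-N9 came out 0.06 Å too short, which counts as a hit. The backbone bond between N8 and C2 runs from an N8-C2 distance of 1.45 Å at the reactant end of the path to an N8-C2 distance of 1.50 Å at the transition state. The forecast of 1.95 Å for N8-C2 came out 0.45 Å too long. The new bond to N8 stands at a C1-N8 distance of 2.05 Å and ends at a C1-N8 distance of 1.45 Å at the product end of the path.

Turning to the electrons, the bond orders are of Wiberg's kind, in the IAO basis and the charges are IAO charges, at B3LYP-D3(BJ)/def2-SVP. The two bonds to C1 show a C1-N8 bond order of 0.45 at the transition state and a C1-N9 bond order of 0.40. The two backbone bonds show an N8-C2 bond order of 0.91 and a C2-N9 bond order of 1.09. In terms of progress, C1-N8 has made 43% of its change in bond order, C1-N9 has made 60% of its change in bond order and N8-C2 has made 9% of its change in bond order. The three forming and breaking bonds have made 38% of their change in bond order on average, with a synchronicity of 0.62 at the transition state. The path has a single stage, and along the path N8-C2 lags behind C1-N9. As for the overall position on the path, the blind forecast that the transition state would be central does not hold: this is an early transition state.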